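`CC(C)/[CH:5]=[S+:9]/[O-:8].N#Cc1cccc([C:7]#[CH:3])c1`

Five atoms make up the ring in which the bonds change, in every member of this series: C5, S9, O8, C7 and C3, joined in that sequence and closed by the new bond C5-C3. The reaction, drawn here for the 3-cyanophenyl member, is `CC(C)/[CH:5]=[S+:9]/[O-:8].N#Cc1cccc([C:7]#[CH:3])c1>>CC(C)[C@H:5]1[S:9][O:8][C:7](c2cccc(C#N)c2)=[CH:3]1`. Two bonds form, C5-C3 and O8-C7. As drawn, C5-S9 drops to a single bond and C3-C7 drops to a double bond, while S9 and O8 stay joined throughout. In the product these five atoms remain a ring.

The partner `CC(C)/[CH:5]=[S+:9]/[O-:8]` is the same in all four members, and it brings C5, S9 and O8. The alkyne brings C3, which carries a hydrogen, and C7. Only the group on C7 varies, and C7 is the atom that takes up O8.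

Three members attach a six-membered ring directly to C7. These are `[CH:3]#[C:7]c1cccc(C#N)c1`, with a cyano group on an all-carbon ring, and `[CH:3]#[C:7]c1ccccn1` and `[CH:3]#[C:7]c1cccnc1`, each with a ring nitrogen. In the 2-pyridyl member that nitrogen is bonded to the ring carbon attached to C7. In the 3-pyridyl member one ring carbon stands between them, and the cyano group of the 3-cyanophenyl member occupies that same ring position. The isobutyl member, `[CH:3]#[C:7]CC(C)C`, is of another kind: a methylene carbon links C7 to a branched chain, and no ring stands on C7.

Three questions stand open. How high is the barrier in each member, what else changes from member to member, and how far has each new bond come at the transition state?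

The barriers come first. What follows is electronic energy at ωB97M-V/def2-TZVP on geometries from B3LYP-D3(BJ)/def2-SVP in the gas phase wherever nothing else is named, with each barrier counted from the separated molecules. In rising order of the barrier in electronic energy above the separated molecules at ωB97M-V/def2-TZVP//B3LYP-D3(BJ)/def2-SVP in the gas phase: the 2-pyridyl member, 20.2 kcal/mol, and the 3-cyanophenyl member, 20.4 kcal/mol, and the isobutyl member, 20.6 kcal/mol, and the 3-pyridyl member, 20.7 kcal/mol, about the same. The four members span a range of 0.5 kcal/mol between the lowest and the highest value of the barrier in electronic energy above the separated molecules at ωB97M-V/def2-TZVP//B3LYP-D3(BJ)/def2-SVP in the gas phase in the series. Beside it stands a range of 1.1 kcal/mol between the lowest and the highest value of the barrier in electronic energy above the separated molecules at B3LYP-D3(BJ)/def2-SVP in the gas phase in the series.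

Does the reaction energy change from member to member along with the barrier? In rising order of the reaction energy in electronic energy between the separate, relaxed molecules of the two sides at ωB97M-V/def2-TZVP//B3LYP-D3(BJ)/def2-SVP in the gas phase: the 2-pyridyl member, -57.3 kcal/mol; the isobutyl member, -55.0 kcal/mol, and the 3-cyanophenyl member, -54.7 kcal/mol, and the 3-pyridyl member, -54.3 kcal/mol, about the same.

Next comes the geometry of the saddle point. How long is the forming C5-C3 bond in each member? In rising order of the length of C5-C3 at the transition state: the 3-cyanophenyl member, 2.07 Å, and the 2-pyridyl member, 2.08 Å, and the 3-pyridyl member, 2.08 Å, about the same; the isobutyl member, 2.13 Å.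

And the forming O8-C7 bond? The optimised structures place O8-C7 at 2.50 Å at the transition state of the 3-cyanophenyl member and O8-C7 at 2.46 Å at the transition state of the 2-pyridyl member. The two remaining structures have O8-C7 at 2.48 Å at the transition state of the 3-pyridyl member and O8-C7 at 2.31 Å at the transition state of the isobutyl member.

A length is one measure of a forming bond, and its bond order is another. Bond orders are Wiberg bond orders in the IAO basis, at B3LYP-D3(BJ)/def2-SVP. Where on the path does the saddle point lie, and which of the two new bonds has come further? The transition state is early in all four members. C5-C3 stands at 41% of its change in bond order at the transition state of the 3-cyanophenyl member, and O8-C7 stands at 17% of its change in bond order. C5-C3 stands at 40% of its change in bond order at the transition state of the 2-pyridyl member, and O8-C7 stands at 18% of its change in bond order. C5-C3 stands at 40% of its change in bond order at the transition state of the 3-pyridyl member, and O8-C7 stands at 17% of its change in bond order. C5-C3 stands at 38% of its change in bond order at the transition state of the isobutyl member, and O8-C7 stands at 23% of its change in bond order.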